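I start at the reactant end of the path. Two molecules, with no bond between them yet. I write the step out: `C/[N+:2]([O-:1])=[CH:8]/c1cccc(Cl)c1.CC[C:7]#[CH:3]>>CC[C:7]1=[CH:3][O:1][N:2](C)[C@@H:8]1c1cccc(Cl)c1`. As drawn, from left to right, this step is a 1,3-dipolar cycloaddition of a nitrone to an alkyne.

I take the first molecule. N2 carries the formal plus charge. It holds a methyl group, O1 with the formal minus charge, and a double bond to C8. C8 carries one hydrogen and a chlorophenyl ring, with the chlorine meta to C8.

Now the second molecule, the alkyne. C3 is the end carbon and carries the hydrogen. C7 carries the ethyl group. C7-C3 is the triple bond.

What has to change? I read it off the right-hand side. O1 is now joined to C3. C8 is now joined to C7. Those are the two bonds that form, C8-C7 and O1-C3. C8-N2 drops to a single bond. C7-C3 is triple on the left and double on the right. N2 and O1 remain joined as drawn. The atoms C7, C3, O1, N2 and C8 make a five-membered ring, so the methyl group stays on N2, the ethyl group on C7 and the chlorophenyl ring on C8. Every atom on the left stands on the right. Nothing is lost. I commit to that atom map and move on.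

Now I walk the path. What follows is electronic energy at B3LYP-D3(BJ)/def2-SVP in the gas phase, with each barrier counted from the complex of the two partners, wherever nothing else is named. Bond orders are Wiberg bond orders in the IAO basis and charges are IAO charges.

The atoms to watch are C8 facing C7, and O1 facing C3. 1% of the way along the stretch of the path in which the bonds change, the electronic energy at B3LYP-D3(BJ)/def2-SVP in the gas phase lies 9.7 kcal/mol above the complex of the two partners; C8-C7 measures 2.69 Å (bond order 0.05), O1-C3 measures 2.46 Å (0.07).

Where does the transition state lie? The transition state comes at 42% of the stretch of the path in which the bonds change.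

At that saddle point I look at C8-C7 and O1-C3 once more. 42% of the way along the stretch of the path in which the bonds change, the electronic energy at B3LYP-D3(BJ)/def2-SVP in the gas phase lies 20.1 kcal/mol above the complex of the two partners; C8-C7 measures 2.23 Å (bond order 0.32), O1-C3 measures 2.03 Å (0.36).

For this saddle point the calculation has a barrier of 20.1 kcal/mol above the complex of the two partners, in electronic energy at B3LYP-D3(BJ)/def2-SVP in the gas phase. Beside it I set a barrier of 22.4 kcal/mol above the complex of the two partners, in electronic energy at ωB97M-V/def2-TZVP//B3LYP-D3(BJ)/def2-SVP in the gas phase.

From the point at 42% of the stretch of the path in which the bonds change, the energy has 55.9 kcal/mol yet to fall to the minimum at the product end of the path. The step has a reaction energy of -35.8 kcal/mol between the minima at the two ends of the path, in electronic energy at B3LYP-D3(BJ)/def2-SVP in the gas phase.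

One question remains: do C8-C7 and O1-C3 change together, or one after the other? Along the path C8-C7 and O1-C3 change together.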